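`CCC[C@H:3]1[CH2:4][C:2](=O)[O:8]1>>CCC[CH:3]=[CH2:4].O=[C:2]=[O:8]`

`O=[C:2]1[CH2:4][C@H:3](c2ccc(C(F)(F)F)cc2)[O:8]1>>O=[C:2]=[O:8].FC(F)(F)c1ccc([CH:3]=[CH2:4])cc1`

The two reactions shown share their class: either one, taken from left to right as drawn, is a loss of carbon dioxide from a beta-lactone ([2+2] cycloreversion to an alkene).

The single change between the two structures is the group on C3: a propyl group in the propyl member, a 4-(trifluoromethyl)phenyl group in the 4-(trifluoromethyl)phenyl member. On the left-hand side of each reaction stands one molecule with a four-membered lactone ring. On the right-hand side stand two molecules, an alkene and carbon dioxide. The ring of the left-hand side runs through C2, C4, C3 and O8, and C2 carries the carbonyl oxygen as well. In both members, C4-C2 breaks and C3-O8 breaks, and the ring is gone. The right-hand side has two double bonds that the left-hand side lacks: C4-C3 rises to a double bond in the alkene, and O8-C2 rises to a double bond in carbon dioxide. The changed group sits directly on C3, an atom whose bonds change, on each side. On the left-hand side, C3 is the ring carbon bonded to O8 and C4; on the right-hand side, it is the alkene carbon double-bonded to C4, the methylene end. Carbon dioxide holds no atom of the group. In the propyl member, a methylene carbon of the three-carbon chain is bonded to C3. In the 4-(trifluoromethyl)phenyl member, a carbon of the benzene ring is bonded to C3, and the trifluoromethyl group stands on the ring carbon para to that one.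

The structures of reactants and products were optimised once, in the gas phase, and both media use them; either member's reaction energy is a difference between the separate, relaxed molecules of the two sides: right-hand side less left-hand side; the four reaction energies are electronic energies, computed at B3LYP-D3(BJ)/def2-SVP; lower means more negative or less positive, and a lower member is named only where the two differ by more than 1.0 kcal/mol. The propyl member's reaction energy in the gas phase amounts to -6.9 kcal/mol, the 4-(trifluoromethyl)phenyl member's to -11.9 kcal/mol: a difference of 5.0 kcal/mol, and the 4-(trifluoromethyl)phenyl member lies lower. In a conductor-like polarizable continuum model of toluene, -5.0 kcal/mol is computed as the reaction energy of the propyl member, -10.4 kcal/mol as that of the 4-(trifluoromethyl)phenyl member; the 4-(trifluoromethyl)phenyl member's reaction energy is the lower of the two, by 5.4 kcal/mol. The difference, the 4-(trifluoromethyl)phenyl member's reaction energy less the propyl member's, is what a formal exchange would cost or give: the 4-(trifluoromethyl)phenyl member's reaction forwards together with the propyl member's backwards. The propyl member's reaction energy shifts by +1.9 kcal/mol between the gas phase and the conductor-like model of toluene; the 4-(trifluoromethyl)phenyl member's shifts by +1.5 kcal/mol; that takes the difference from -5.0 kcal/mol to -5.4 kcal/mol: a change of 0.4 kcal/mol. The count for this class covers 196 pairs built from 106 reactions: this change of medium shifts a reaction energy by 1.4 kcal/mol and the difference within a pair by 0.3 kcal/mol, median sizes; in eight pairs out of ten the difference changes by at most 0.5 kcal/mol; a lower member is named in the gas phase in 140 pairs; in the conductor-like model of toluene that member stays lower in 133, gives way in none, and the call is too close in 7; that count includes this pair. In the case of one more pair from this class, no correction is applied: the difference in the gas phase is taken over in the conductor-like model of toluene, and eight times out of ten that misses by 0.5 kcal/mol or less; in 133 of the 140 ranked pairs the lower member stays the same; one reaction energy alone shifts by 1.4 kcal/mol in the median, at least double the 0.3 kcal/mol of a difference; the accuracy of the continuum model is not what these counts test. Held against that rule, this pair's difference changes by 0.4 kcal/mol, within the rule's 0.5 kcal/mol; the 4-(trifluoromethyl)phenyl member stays the lower member, in the gas phase and in the conductor-like model of toluene.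

How often such an estimate holds was counted on some computed cases of the class; for further cases it may hold less often.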